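Look at what sits on and next to the reacting atoms in this reaction as drawn: `COC(=O)[C:1]1=[C:5](c2cccc(Cl)c2)[C@H:9]2O[C@@H:3]1[CH:6]=[CH:7]2>>COC(=O)[c:1]1[c:5](-c2cccc(Cl)c2)[cH:9]o[cH:3]1.[CH:7]#[CH:6]`. The step drawn here, read from left to right, is a retro-Diels-Alder loss of an alkyne from a 7-oxanorbornadiene to a furan.

Start with the reactant. C1 carries a methyl ester group and C5 carries a phenyl ring with a chlorine in the meta position. These two carbons are joined by a double bond, and neither bears a hydrogen. Beside them stand the two bridgehead carbons: C3 is bonded to C1, and C9 to C5. Each bridgehead bears one hydrogen, and one oxygen links the pair as a bridge. The remaining bridge is the unsubstituted C6-C7 double bond, with one hydrogen on each carbon, C6 bonded to C3 and C7 bonded to C9. Count the carbon ring and you find six atoms: C1, C5, C9, C7, C6 and C3.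

Which bonds must go? Two break, C9-C7 and C3-C6, and each joins a bridgehead carbon to the unsubstituted bridge. What leaves? C6 and C7, each with its hydrogen, as acetylene, and C6-C7 rises to a triple bond. And in the part that stays? C5-C1 drops to a single bond, while C9-C5 and C1-C3 each rise to a double bond. The oxygen keeps its bonds to C3 and C9. What is new in the product is a five-membered furan ring of the oxygen, C3, C1, C5 and C9, in which C1 bears the ester group, C5 the chlorophenyl ring, and C3 and C9 one hydrogen each.

Counted from the reactant at its lowest located minimum: electronic energies, gas phase, geometries from B3LYP-D3(BJ)/def2-SVP throughout. This step's barrier is 40.4 kcal/mol at B3LYP/def2-SVP and 39.8 kcal/mol at B3LYP-D3(BJ)/def2-SVP: it moves by -0.6 kcal/mol. The class's own record, 153 steps computed alike: a median move of -0.1 kcal/mol, eight of ten from -0.5 kcal/mol to +0.7 kcal/mol: this step lies under the lower end of that span. The class's median move, -0.1 kcal/mol, is small: what counts on a next step of this class computed alike is the allowance: the barrier at B3LYP/def2-SVP with the median added came within 0.8 kcal/mol of the barrier at B3LYP-D3(BJ)/def2-SVP in eight of ten or more of these steps. For this step too the sum came within the allowance: 40.3 kcal/mol, 0.5 kcal/mol from its barrier at B3LYP-D3(BJ)/def2-SVP.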